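`CO[C@H:1]1[CH:4]=[C:8](C(=O)N(C)C)[C:7]1=O>>CO/[CH:1]=[CH:4]/[C:8](C(=O)N(C)C)=[C:7]=O` is the dimethylcarbamoyl member and `CO[C@H:1]1[CH:4]=[C:8](Cl)[C:7]1=O>>CO/[CH:1]=[CH:4]/[C:8](Cl)=[C:7]=O` is the chloro member. Taken from left to right as drawn, the one reaction is an electrocyclic ring opening of a cyclobutenone to a vinylketene and so is the other.

The same skeleton stands on the left-hand side of both reactions: a four-membered carbon ring that carries a methoxy group and a ring carbonyl. C1 bears the methoxy group and a hydrogen, C4 bears a hydrogen, C8 bears the group that varies, and C7 is the carbonyl carbon, bonded to both C8 and C1. The ring's double bond is C8-C4. On the right-hand side of both reactions, an open chain stands in place of the ring, with the methoxy group at one end on C1, then C4, then C8, and C7 with its oxygen at the other end. C7-C1 is gone from that side. C4-C1 is a double bond there, and so is C7-C8, which leaves C7 with two double bonds, one to C8 and one to its oxygen. C8-C4 is a single bond on the right-hand side. One group tells the two members apart. The dimethylcarbamoyl member has a dimethylcarbamoyl group, bonded through its carbonyl carbon, and the chloro member has a chlorine atom. On each side of each reaction that group sits directly on C8, itself an atom whose bonds change.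

For both members the reaction energy is taken between the reactant and the product, each at its lowest located minimum, right-hand side less left-hand side; reaction energies are ranked with their signs, the more negative being the lower, and not ranked at 1.0 kcal/mol or less apart; what is compared throughout is the electronic reaction energy in the gas phase; the same structures, those optimised at B3LYP-D3(BJ)/def2-SVP, are used at both levels. At B3LYP/def2-SVP, -7.6 kcal/mol is computed as the reaction energy of the dimethylcarbamoyl member, -1.6 kcal/mol as that of the chloro member; the two differ by 6.0 kcal/mol, with the dimethylcarbamoyl member the lower. Taken at B3LYP-D3(BJ)/def2-SVP, the reaction energy is -8.3 kcal/mol in the dimethylcarbamoyl member's case and -1.7 kcal/mol in the chloro member's: a difference of 6.6 kcal/mol, and the dimethylcarbamoyl member lies lower. The difference, the chloro member's reaction energy less the dimethylcarbamoyl member's, is what a formal exchange would cost or give: the chloro member's reaction forwards together with the dimethylcarbamoyl member's backwards. Putting B3LYP-D3(BJ)/def2-SVP in place of B3LYP/def2-SVP shifts the dimethylcarbamoyl member's reaction energy by -0.7 kcal/mol and the chloro member's by -0.1 kcal/mol; the difference was +6.0 kcal/mol and becomes +6.6 kcal/mol: a change of 0.6 kcal/mol. For this class the count runs over 350 pairs, which draw on 307 reactions: the median shift of a reaction energy is 0.6 kcal/mol in size, the median change of a difference 0.4 kcal/mol; eight in ten differences change by 0.8 kcal/mol or less; 253 pairs can be ranked at B3LYP/def2-SVP, and at B3LYP-D3(BJ)/def2-SVP the ranking is unchanged in 238, reversed in none and lost, as too close, in 15; this pair was itself counted. If a further pair from the class is to be judged, estimate the difference at B3LYP-D3(BJ)/def2-SVP by the one at B3LYP/def2-SVP; eight times out of ten the two lie within 0.8 kcal/mol; of the 253 ranked pairs the ranking survives in 238; the 0.4 kcal/mol of a difference compares with 0.6 kcal/mol for a reaction energy on its own: larger, though not double; what is measured is the change of level, not the error of either level. This pair: a change of 0.6 kcal/mol in the difference, within the 0.8 kcal/mol that covers eight pairs in ten; at B3LYP/def2-SVP as at B3LYP-D3(BJ)/def2-SVP, the lower reaction energy belongs to the dimethylcarbamoyl member.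

How often such an estimate holds was counted on some computed cases of the class; for further cases it may hold less often.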